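A: Start with the drawing, `[H]/N=C\[CH:3]([CH:5]=[CH2:4])/[CH:7]=N\[H]`. C3 is a saturated carbon that bears three groups: a vinyl group made of C5 and the methylene end C4, an iminomethyl group whose carbon is C7, and a second iminomethyl group that takes no part.

B: And the product?

A: It is `[H]/N=C\[CH:3]=[CH:5]\[CH2:4]/[CH:7]=N\[H]`. C7 now sits on C4. So C7-C3 breaks and C4-C7 forms. C5-C3 rises to a double bond, and C4-C5 drops to a single bond. The reacting atoms C3, C5, C4 and C7 form a ring of four atoms at the transition state.

B: What would somebody say who had only these drawings?

A: The forecaster reasoned that a shift of this kind has no easy pericyclic route. It thought that the top would be reached by stretching the old bond until the fragments look like a pair of radicals. The forecaster pictured one radical spread over C3, C5 and C4 and into the neighbouring imine, and it mistook the other, on C7, for a radical beside an imine, whereas C7 is the imine carbon itself and a radical there is not conjugated with the imine's π bond. It reasoned that the stabilisations it had pictured would reduce the cost, but it thought that a strong carbon-carbon single bond would still have to be paid for.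

B: And the timing?

A: The forecaster expected the old bond to change before the new one, since C4 was thought to be distant until the old bond is almost severed. It judged that the same need would keep the transition state near the middle of the path. The migrating group was expected to swing across in one continuous motion, so no intermediate was expected.

B: Then walk the path. What do the quantities mean?

A: Two conventions apply: what follows is electronic energy at B3LYP-D3(BJ)/def2-SVP in the gas phase wherever nothing else is named, with each barrier counted from the minimum at the reactant end of the path. Likewise, the bond orders are of Wiberg's kind, in the IAO basis and the charges are IAO charges.

B: Where do C7 and its two partners stand on the way up?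

A: 25% into the stretch of the path in which the bonds change, the electronic energy at B3LYP-D3(BJ)/def2-SVP in the gas phase stands at 44.2 kcal/mol above the minimum at the reactant end of the path; C4-C7 is 2.45 Å long (bond order 0.09), C7-C3 is 1.89 Å long (0.64).

B: How high is the top?

A: The calculation finds a barrier of 61.3 kcal/mol in electronic energy above the minimum at the reactant end of the path at B3LYP-D3(BJ)/def2-SVP in the gas phase. Single points on the same geometries give a barrier of 69.2 kcal/mol in electronic energy above the minimum at the reactant end of the path at ωB97M-V/def2-TZVP//B3LYP-D3(BJ)/def2-SVP in the gas phase.

B: Against the estimate?

A: On the height, the blind forecast of 44.0 kcal/mol for the barrier in electronic energy above the minimum at the reactant end of the path at B3LYP-D3(BJ)/def2-SVP in the gas phase was 17.3 kcal/mol too low.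

B: Where on the path does that top lie?

A: The transition state comes at 51% of the stretch of the path in which the bonds change. As to its place, the blind forecast that the transition state would be central holds: judged by how far the bond changes have come, the transition state is central.

B: Which of the two bonds to C7 moves when?

A: C7-C3 is half changed at 35% of the stretch of the path in which the bonds change, and C4-C7 is half changed at 66% of that stretch. Turning to the sequence: the blind forecast that C7-C3 would change before C4-C7 along the path holds: along the path C7-C3 changes before C4-C7.

B: Is there any rest along the way?

A: The forecast that the path would run in one stage holds: the path has a single stage.

B: Then show me C7 at the product end of the stretch.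

A: 99% into the stretch of the path in which the bonds change, the electronic energy at B3LYP-D3(BJ)/def2-SVP in the gas phase stands at 22.8 kcal/mol above the minimum at the reactant end of the path; C4-C7 is 1.60 Å long (bond order 0.91), C7-C3 is 2.59 Å long (0.04).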